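`c1c2c(C(O)=[C:4]([C:5](=[O:3])[NH:1][c:6]3cc(cc[cH:2]3)Cl)C(S2)(C)C)ccc1`

Begin with the rings. A benzene ring shares an edge with a second ring that holds a sulfur atom, and that sulfur is bonded directly to the benzene ring. Walk around the second ring from the sulfur: you meet a carbon bearing a pair of methyl groups, then C4, then a carbon bearing a hydroxyl group, and that carbon leads you back to the benzene ring. C4 is double-bonded to the hydroxyl carbon. From C4 an amide reaches out to a third ring, a chlorobenzene, joined through its carbon C6. Look at the whole molecule:

`c1c2c(C(O)=[C:4]([C:5](=[O:3])[NH:1][c:6]3cc(cc[cH:2]3)Cl)C(S2)(C)C)ccc1`

What happens here is a turn around the carbon-nitrogen bond of an N-aryl amide. Find your axis, C5-N1. C5 carries O3 and C4, and C4 stands between the hydroxyl carbon and the carbon with the methyl groups. N1 carries H1 and C6, and the chlorine sits meta to C6, on the far side from C2. Hold the fused rings still and let the nitrogen end swing.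

Geometries and energies were produced by a neural network potential named OrbMol v2. What does the drawing leave open? Which group faces O3, and does that change? At the start C6 stands on the side of O3, and at the end H1 does. How far does each group swing? At the transition state the dihedral angle O3-C5-N1-H1 comes to 74°; it is about 180° at the start and about 5° at the end. The dihedral angle O3-C5-N1-C6 moves from about 10° through -58° in the transition structure to about -135°. At the saddle point C6 and H1 straddle the carbonyl plane and lean toward O3.

What happens to the axis itself, and to its neighbour? At the transition state C5-N1 stands at 1.44 Å; it is 1.36 Å at the start and 1.38 Å at the end. C5-C4 goes from 1.47 Å through 1.44 Å in the transition state to 1.48 Å. Does the nitrogen keep its shape? The sum of the three bond angles at N1 goes from 360° at the start to about 340° at the saddle point and to 349° at the end. And does the chlorobenzene ring sit still? N1-C6 turns as well on the way. At the saddle point the departure from flat about N1-C6 comes to about 35°; it is about 15° at the start and about 35° at the end.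

Now turn to the energies. The potential imitates ωB97M-V/def2-TZVPD. How high is the pass, then, and how do you read the figures?

Counting starts at the first minimum, with gas-phase electronic energy, if nothing else is said. The path climbs to a saddle point 10.5 kcal/mol above the start in electronic energy, and the same pass carries a free energy barrier of 10.4 kcal/mol at 298 K (low modes treated after Grimme). The path was traced from a single starting conformer. And what waits on the far side? The second minimum sits 4.1 kcal/mol above the first in electronic energy. In free energy at 298 K, the end minus the start is 4.5 kcal/mol. From there the climb back to the pass takes 6.4 kcal/mol in electronic energy for the reverse step. Keep in mind one last limit on this walk. Just one of the two ways over the top was calculated.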